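I begin with what the forecaster could see. It had the structures, the bonds that change, the level, the medium and the question. It had no number from the calculation. I look at the same drawing.

`CO[C:6]([O:5][C@H:4](c1ccccc1Cl)[CH:9]=[CH2:2])=[CH2:8]>>CO[C:6](=[O:5])[CH2:8][CH2:2]/[CH:9]=[CH:4]/c1ccccc1Cl`

The step drawn here, read from left to right, is a Claisen-type [3,3]-sigmatropic rearrangement of an allyl vinyl or allyl aryl ether, sulfide or amine.

I read the left side. C4 carries the chlorophenyl ring and is joined to C9. C9 is double-bonded to the end carbon C2. O5 links C4 to C6. C6 carries the methoxy group and is double-bonded to the methylene end C8. Now the right side. C8-C2 forms and O5-C4 breaks. C6-O5 rises to a double bond, and so does C4-C9. C8-C6 drops to a single bond, and so does C9-C2. That settles the drawing. The six atoms to follow are C8, C6, O5, C4, C9 and C2.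

Now the forecaster's reasoning. The forecaster reasoned that the methoxy group on C6 would push electron density into the double bond at C6. It thought that this would favour an early loosening of O5-C4. The forecaster expected the chlorophenyl group on C4 to stabilise charge or radical character at that carbon. It concluded that O5-C4 would be well stretched at the transition state. It also concluded that C8-C2 would still be long there. The forecaster judged that a boat arrangement would cost more than a chair. It reasoned that this cost should lift the barrier. It concluded that neither bond would be far along and that the transition state would be central.

I take the breaking bond. The optimised reactant has an O5-C4 distance of 1.45 Å at the reactant end of the path. At the saddle point the calculation has an O5-C4 distance of 1.88 Å at the transition state. The forecast of 2.08 Å for O5-C4 is 0.20 Å longer than the calculated value.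

I move to the new bond. The product carries a C8-C2 distance of 1.55 Å at the product end of the path. Back at the saddle point stands a C8-C2 distance of 2.78 Å at the transition state. The forecast of 2.30 Å for C8-C2 is 0.48 Å shorter than the calculated value.

Distances are settled, so I need a second measure. By bond order is meant the Wiberg bond order in the IAO basis, by charge the IAO charge, at B3LYP-D3(BJ)/def2-SVP. The pair that forms and breaks stands at C8-C2 with a bond order of 0.15 at the transition state and O5-C4 with a bond order of 0.46. The two double bonds in the making show C6-O5 with a bond order of 1.28 and C4-C9 with a bond order of 1.22. The two double bonds on their way out show C8-C6 with a bond order of 1.55 and C9-C2 with a bond order of 1.72.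

I turn those orders into progress. C8-C2 has made 15% of its change in bond order. O5-C4 has made 48% of its change in bond order. On average the two forming and breaking bonds stand at 31% of their change in bond order. The blind forecast that the transition state would be central does not hold: the saddle point is early.

Next, the sequence. Along the path O5-C4 changes before C8-C2. Along the path the bonds change in one stage.

The energy is all that remains. The level is B3LYP-D3(BJ)/def2-TZVP//B3LYP-D3(BJ)/def2-SVP in the gas phase and the energies are given in electronic energy, unless something else is named; a barrier is counted from the reactant at its lowest located minimum. The path computed for this step runs through the boat saddle point, though the chair is lower in energy. Between the two ends of the step the calculation gives a -39.0 kcal/mol reaction energy in electronic energy between the separate, relaxed molecules of the two sides at B3LYP-D3(BJ)/def2-TZVP//B3LYP-D3(BJ)/def2-SVP in the gas phase. Between reactant and saddle point stands a barrier in electronic energy above the reactant at its lowest located minimum at B3LYP-D3(BJ)/def2-TZVP//B3LYP-D3(BJ)/def2-SVP in the gas phase that comes to 17.8 kcal/mol. The blind forecast of 27.0 kcal/mol for the barrier in electronic energy above the reactant at its lowest located minimum at B3LYP-D3(BJ)/def2-TZVP//B3LYP-D3(BJ)/def2-SVP in the gas phase lies 9.2 kcal/mol over the calculated value. B3LYP-D3(BJ)/def2-TZVP puts this step's barrier too low: on the same geometries ωB97M-V/def2-TZVP gives 25.9 kcal/mol.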